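In `CO[Si:3]OC.COc1ccccc1[SiH3:5]>>COc1ccccc1[SiH2:5][SiH:3](OC)OC`, Si3 carries two methoxy groups and no hydrogen, while Si5 carries H5, two further hydrogens and a phenyl ring with a methoxy group in the ortho position. The step drawn here, read from left to right, is an insertion of a silylene into the Si-H bond of a hydrosilane. Two bonds form, Si3-Si5 and Si3-H5, and one breaks, Si5-H5. In the product, Si3 holds its two methoxy groups, the former H5 and Si5, and Si5 keeps the ring and its two other hydrogens.

One saddle point connects these structures, yet its barrier can be quoted in several ways. How high is it in each kind of energy, and from which zero is it counted?

The reference for the numbers comes first: the setting, unless another is named: electronic energy, ωB97M-V/def2-TZVP//B3LYP-D3(BJ)/def2-SVP, the gas phase, with a barrier measured from the separated molecules. The calculation gives a 24.6 kcal/mol barrier at ωB97M-V/def2-TZVP//B3LYP-D3(BJ)/def2-SVP in the gas phase, in electronic energy, above the separated molecules. Next in the sequence of energies comes a 24.6 kcal/mol barrier at ωB97M-V/def2-TZVP//B3LYP-D3(BJ)/def2-SVP in the gas phase, in electronic energy with zero-point energy, above the separated molecules. The enthalpy entry is a 24.3 kcal/mol barrier at ωB97M-V/def2-TZVP//B3LYP-D3(BJ)/def2-SVP in the gas phase, in enthalpy, above the separated molecules.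

The next quantity is the one that enters the rate constant of transition state theory: the difference between the transition state and the chosen reference state in the thermodynamic potential at constant temperature and pressure.

The first free-energy entry is a 36.8 kcal/mol barrier at ωB97M-V/def2-TZVP//B3LYP-D3(BJ)/def2-SVP in the gas phase, in free energy (harmonic, 1 atm), above the separated molecules. The treatment of the low modes brings a 38.3 kcal/mol barrier at ωB97M-V/def2-TZVP//B3LYP-D3(BJ)/def2-SVP in the gas phase, in free energy (low modes after Grimme, 1 atm), above the separated molecules. With the standard state changed as well, the entry is a 36.4 kcal/mol barrier at ωB97M-V/def2-TZVP//B3LYP-D3(BJ)/def2-SVP in the gas phase, in free energy (low modes after Grimme, 1 M), above the separated molecules.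

The two partners also form a complex, and this minimum at the reactant end offers a second zero. From it the calculation reports a 29.1 kcal/mol barrier at ωB97M-V/def2-TZVP//B3LYP-D3(BJ)/def2-SVP in the gas phase, in electronic energy, above the complex of the two partners. The free-energy entry from the same zero is a 29.1 kcal/mol barrier at ωB97M-V/def2-TZVP//B3LYP-D3(BJ)/def2-SVP in the gas phase, in free energy (low modes after Grimme, 1 M), above the complex of the two partners.

How far apart do the two zeros lie when the basis is of double-zeta size? Counted from the complex of the two partners the barrier in electronic energy at B3LYP-D3(BJ)/def2-SVP in the gas phase is 7.3 kcal/mol higher than counted from the separated molecules. The depth of the complex is no sharp number here: in a double-zeta basis close partners borrow each other's basis functions, and that lowers both the complex and the transition state by a few kcal/mol against the separated molecules.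

The remaining question concerns where the step leads. The step shows a -21.8 kcal/mol reaction energy at ωB97M-V/def2-TZVP//B3LYP-D3(BJ)/def2-SVP in the gas phase, in electronic energy, between the minima at the two ends of the path. The same path shows a -20.8 kcal/mol reaction energy at B3LYP-D3(BJ)/def2-SVP in the gas phase, in electronic energy, between the minima at the two ends of the path.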